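`[CH:3]#[N+:7][NH-:1].C[C:2](c1cccs1)=[O:8]`

Two bonds have to be made in this step, C3-O8 and N1-C2, and you can read both off the reaction as drawn: `[CH:3]#[N+:7][NH-:1].C[C:2](c1cccs1)=[O:8]>>C[C@@:2]1(c2cccs2)[NH:1][N:7]=[CH:3][O:8]1`. Take the left side with me. In `[CH:3]#[N+:7][NH-:1]`, C3 carries one hydrogen and a triple bond to N7; N7 holds the formal plus charge, and N1, which carries one hydrogen as well, holds the formal minus charge. In `C[C:2](=[O:8])c1cccs1` you have the carbonyl group, C2 double-bonded to O8, with a methyl group and a thiophene ring on C2.

Now the right side. The product `C[C@@:2]1(c2cccs2)[NH:1][N:7]=[CH:3][O:8]1` holds a new ring of five atoms. Walk round it and you meet C2, N1, N7, C3 and O8, then C2 again. The drawing shows further changes. O8-C2 drops to a single bond. C3-N7 is drawn triple on the left and double on the right. C2 keeps its methyl group and its thiophene ring. N1 and C3 each keep their hydrogen. On the right, N7 and N1 carry no formal charge. The step drawn here, read from left to right, is a 1,3-dipolar cycloaddition of a nitrile imine to a carbonyl group.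

One convention for the energies: unless something else is named, an energy here is an electronic energy at B3LYP-D3(BJ)/def2-SVP in the gas phase and a barrier is counted from the complex of the two partners. And one for the bonds: the bond orders are of Wiberg's kind, in the IAO basis and the charges are IAO charges.

Let us walk the path from the left side to the right. Take the pairs C3 with O8 and N1 with C2. How far apart do they stand at our opening stop? 4% into the stretch of the path in which the bonds change, the electronic energy at B3LYP-D3(BJ)/def2-SVP in the gas phase stands at 6.6 kcal/mol above the complex of the two partners; C3-O8 is 2.44 Å long (bond order 0.05), N1-C2 is 2.53 Å long (0.07).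

Where does the transition state lie? The transition state is reached at 40% of the stretch of the path in which the bonds change. And how high does it stand? The climb comes out as a 13.7 kcal/mol barrier at B3LYP-D3(BJ)/def2-SVP in the gas phase, in electronic energy, above the complex of the two partners, with a 14.2 kcal/mol barrier at ωB97M-V/def2-TZVP//B3LYP-D3(BJ)/def2-SVP in the gas phase, in electronic energy, above the complex of the two partners beside it. How far have the bond changes come at that point? Judged by how far the bond changes have come at the transition state, 28% on average (under 40% early, over 60% late), the transition state is early; the per cent of the stretch says where it lies on the way, which is another measure. The path runs in one stage.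

Look again at C3-O8 and N1-C2. 96% into the stretch of the path in which the bonds change, the electronic energy at B3LYP-D3(BJ)/def2-SVP in the gas phase stands at 29.0 kcal/mol below the complex of the two partners; C3-O8 is 1.41 Å long (bond order 0.99), N1-C2 is 1.68 Å long (0.84). The path goes on beyond the point at 96% of that stretch: the energy there is still 8.0 kcal/mol above the minimum at the product end of the path. For the step as drawn, the calculation gives a -37.0 kcal/mol reaction energy at B3LYP-D3(BJ)/def2-SVP in the gas phase, in electronic energy, between the minima at the two ends of the path. With the geometries unchanged, a better level, ωB97M-V/def2-TZVP, gives this step a reaction energy of -46.1 kcal/mol.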